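How far along its path does the saddle point of this step lie, and how does that stand among the steps of its class?

At the reactant end of the path, before any bond has started to change, there is one neutral molecule, and the step as drawn is `C/[C:7](=[CH:2]/[C:1](C(F)(F)F)=[O:8])[O:5][C:4](=O)c1ccoc1>>C[C:7](/[CH:2]=[C:1](/C(F)(F)F)[O:8][C:4](=O)c1ccoc1)=[O:5]`. The step drawn here, read from left to right, is a 1,5-shift of an acyl group between the two oxygens of an enol ester of a 1,3-dicarbonyl compound.

The reactant is `C/[C:7](=[CH:2]/[C:1](=[O:8])C(F)(F)F)[O:5][C:4](=O)c1ccoc1`. Its reacting atoms form a chain of five, O5, C7, C2, C1 and O8, with the acyl carbon C4 attached to O5. O5 is the ester oxygen: it has single bonds to C7 and C4. C7 carries a methyl group and has a double bond to C2. C2 carries one hydrogen and has a single bond to C1. C1 carries the trifluoromethyl group and has a double bond to O8, so this end of the chain is a ketone. O8 has no bond to C4 in this structure. C4 carries its own carbonyl oxygen and a furan ring, attached through a ring carbon that has no bond to the ring oxygen.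

The product is `C[C:7](=[O:5])/[CH:2]=[C:1](\[O:8][C:4](=O)c1ccoc1)C(F)(F)F`, an isomer of the reactant. The acyl group is now on O8, and O5 is the oxygen of a ketone at C7.

At the acyl carbon, O8-C4 forms and O5-C4 breaks. The four bonds of the chain change as well. C7-O5 rises to a double bond, C2-C7 drops to a single bond, C1-C2 rises to a double bond, and O8-C1 drops to a single bond. The substituents keep their places throughout: the methyl group on C7, the hydrogen on C2, the trifluoromethyl group on C1, and the furan ring and the carbonyl oxygen on C4. Read from left to right, the acyl group begins on the oxygen of the carbon that bears the methyl group and ends on the oxygen of the carbon that bears the trifluoromethyl group.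

Energies are electronic, at B3LYP-D3(BJ)/def2-SVP in the gas phase, counted from the minimum at the reactant end of the path; how far a bond has come means the share made of its change in Wiberg bond order between the path's two ends. This step's barrier is 16.8 kcal/mol and its reaction energy 0.0 kcal/mol. The saddle point in numbers: O8-C4 1.81 Å (bond order 0.41) and O5-C4 1.78 Å (bond order 0.44). The 73 steps of its class, computed alike, have a median of 50% for how far the two forming and breaking bonds have come at the saddle point, and eight of ten lie between 49% and 51%; here it is 49% on the mean: this step lies at the lower edge of that span, within a point of its end. Up to a reaction energy of +0.3 kcal/mol, their median, these steps make up the half with the lower reaction energies, with saddle points at a median of 50%; the other half at 51%: within a point of each other: in this class the two halves do not part; this step is of the half with the lower reaction energies. Its class beside two others computed alike, in the order of their median reaction energies; each gives that median and the median of how far the bonds have come at the saddle points: 205 steps of the kind a 1,3-dipolar cycloaddition of a nitrile sulfide to an alkyne: -75.4 kcal/mol, 18%; 94 steps of the kind a six-electron ring closure of a dienylketene to a cyclohexa-2,4-dienone: -28.2 kcal/mol, 28%; this step's own class, 73 steps: +0.3 kcal/mol, 50%. In this step's class the bonds have come within one point of the class's median in eight of ten or more of the steps: so much to allow for on a next step of the class.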